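At the transition state of this step, how long are the new carbon-carbon bond and the two bonds to the moving hydrogen, and how large is the barrier?

The step as drawn is `c1(OC)cc(O)c(OC)cc1[C@@]1(c2c(cc(cc2)O)OC1)[CH:2]=[O:11].C1C[N:1]([C@H]([C:8]([OH:10])=O)C1)/[CH:7]=[CH:4]\C>>c1c(c(cc(c1[C@@]1([C@@H:2]([C@@H:4](C)/[CH:7]=[N+:1]2\CCC[C@H]2[C:8]([O-:10])=O)[OH:11])COc2cc(ccc12)O)OC)O)OC`. As drawn, the step is an addition of a proline enamine to an aldehyde.

The structures come first. The substrate carries an aldehyde group on a quaternary carbon. That carbon belongs to a five-membered ring with one oxygen, fused to a benzene ring that bears a hydroxyl group. It also bears a second benzene ring, which has two methoxy groups and a hydroxyl group. The aldehyde carbon is C2 and its oxygen is O11. In the propanal proline enamine, C4 bears a methyl group and is double-bonded to C7, and C7 is bonded to the ring nitrogen N1. The ring carbon next to N1 bears the carboxylic acid group, with C8 as its carbon, O10 as its hydroxyl oxygen and H10 as its hydrogen.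

Two bonds have to form, C2-C4 and O11-H10, and one has to break, H10-O10. C7-C4 drops to a single bond, N1-C7 becomes a double bond, and C2-O11 becomes a single bond. In the product, N1 carries a positive formal charge and O10 a negative one.

What length does C2-C4 have at the transition state, and which oxygen is H10 nearer to there? The optimised structure has a C2-C4 length of 1.96 Å in the transition structure, against C2-C4 at 1.57 Å at the product end of the path. O11-H10 in the transition state, 1.40 Å, is longer than H10-O10, 1.07 Å. The same hydrogen, in the drawn molecules, shows an H10-O10 length of 0.98 Å at the path's start and O11-H10 at 0.98 Å at the path's product end.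

And the bond orders? GFN2-xTB supplied the Wiberg bond orders. The calculation yields a bond order of 0.46 for C2-C4 at the saddle, a bond order of 0.22 for O11-H10 and a bond order of 0.61 for H10-O10. The enamine unit shows a bond order of 1.32 for C7-C4 and a bond order of 1.44 for N1-C7. The aldehyde group and the acid group show a bond order of 1.40 for C2-O11 and a bond order of 1.27 for O10-C8.

How high is the step, and where does it end? Gas-phase electronic energy is meant, measured from the separated molecules, except where stated. The source of the energies and geometries is OrbMol v2 (a neural network potential). The step faces a barrier that comes to 10.6 kcal/mol. It comes with a -5.3 kcal/mol reaction energy between the separated, relaxed molecules of the two sides. The path began from a single initial conformer. The potential mimics ωB97M-V in def2-TZVPD. The energy of the saddle point was lowered by three tenths of a kcal/mol, a correction fitted to DFT on like steps.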